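`c12c(c([C:7]([CH:4]3[CH2:9][CH2:1][N:8]([CH2:5][CH2:3]3)[C:6](=[O:2])Nc3cccnc3)=O)sc2cccc1)C`

A urea and a ketone sit next to the moving part of this molecule. N8 carries the urea carbon C6, which holds O2 and an amino link to a pyridine ring, while C4, across the piperidine ring, carries the ketone carbon C7, joined to a benzothiophene with a methyl group on the neighbouring thiophene carbon. The molecule is `c12c(c([C:7]([CH:4]3[CH2:9][CH2:1][N:8]([CH2:5][CH2:3]3)[C:6](=[O:2])Nc3cccnc3)=O)sc2cccc1)C`. The step is a piperidine ring moving out of its chair. The moving atoms are the whole ring, C9-C1-N8-C5-C3-C4, with C6 and C7 as its outer attachments. Behind both geometries and energies stands a neural network potential named OrbMol v2.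

The forecast started from a plain all-carbon saturated ring and adjusted for what differed here. The forecaster took N8 as part of a urea, its lone pair delocalised into C6 and O2, and reasoned that this nearly planar end of the ring would make the transition region slightly cheaper and the twist-boat less strained. That saving was judged modest, as the urea had to stay conjugated and the strain between its substituents and C1 and C5 changed little. C7 was thought to move to a pseudo-equatorial place in the twist-boat, with only mild new contacts to hydrogens on C3 and C9, while the distant benzothiophene and pyridine groups simply rotated along. An attraction between the urea hydrogen and the ketone oxygen in the gas phase was dismissed, the span across the ring being long. The forecaster therefore committed to a barrier a little under the carbocyclic value and an end point some way above the chair.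

In the chair, C7 on C4 is equatorial. From the chair the ring moves to a boat-like form. The total pucker of the ring is 0.55 Å in the chair, 0.56 Å at the saddle and 0.70 Å in the boat-like form. At the transition state the twist about N8-C6 (zero when flat) comes to about 25°. Gas-phase electronic energy is meant, counted from the starting form. The step passes over a barrier of 5.7 kcal/mol. The path was traced from one initial conformer. The step ends 1.8 kcal/mol above its start, leaving 3.9 kcal/mol for the reverse step. The potential was trained to match ωB97M-V/def2-TZVPD. For the barrier the guess stood at 9.8 kcal/mol, 4.1 kcal/mol too high. For end minus start the guess was 4.5 kcal/mol, 2.7 kcal/mol too high. The other chair lies beyond this step and was left out.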